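`C[O:9][C:1][CH2:8]c1cccc(C(F)(F)F)c1`

What happens to H8 when this carbene reacts?

Let us start with the bonds that have to change: H8-C1 must form and H8-C8 must break. Here is the step as drawn: `C[O:9][C:1][CH2:8]c1cccc(C(F)(F)F)c1>>C[O:9]/[CH:1]=[CH:8]\c1cccc(C(F)(F)F)c1`. As drawn, from left to right, this step is a 1,2-shift of hydrogen in a singlet carbene.

Take the left side slowly, atom by atom. C1 has two neighbours, O9 and C8, and O9 carries a methyl group. C8 has four neighbours: C1, H8, a second hydrogen and a benzene ring. That ring carries a trifluoromethyl group in the meta position relative to C8. Now the right side. C1 has three neighbours there, O9, C8 and the former H8, and C8-C1 rises to a double bond. C8 has three neighbours there: C1, its remaining hydrogen and the ring. Neither side carries a formal charge. The ring, its trifluoromethyl group and the methyl group on O9 are drawn alike on both sides, so we can leave them aside and keep our eyes on C1, C8 and H8. H8 moves between neighbouring atoms, and you can follow that move along the computed path.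

Two conventions come in at this point. What follows is electronic energy at B3LYP-D3(BJ)/def2-SVP in the gas phase wherever nothing else is named, with each barrier counted from the minimum at the reactant end of the path. In the same way, by bond order is meant the Wiberg bond order in the IAO basis, by charge the IAO charge.

Watch H8 with its two carbons, C8 and C1: 28% into the stretch of the path in which the bonds change, the electronic energy at B3LYP-D3(BJ)/def2-SVP in the gas phase stands at 11.9 kcal/mol above the minimum at the reactant end of the path; H8-C1 is 1.63 Å long (bond order 0.12), H8-C8 is 1.15 Å long (0.78).

Where does the transition state lie? The transition state lies at 57% of the stretch of the path in which the bonds change. How far have the bond changes come at that point? Judged by how far the bond changes have come at the transition state, 49% on average (under 40% early, over 60% late), the transition state is central; the per cent of the stretch says where it lies on the way, which is another measure. Along the path the bonds change in one stage.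

How high is the barrier? The calculation gives a 22.6 kcal/mol barrier in electronic energy above the minimum at the reactant end of the path at B3LYP-D3(BJ)/def2-SVP in the gas phase. Computed beside it is a 24.6 kcal/mol barrier in electronic energy above the minimum at the reactant end of the path at ωB97M-V/def2-TZVP//B3LYP-D3(BJ)/def2-SVP in the gas phase.

Back at the saddle point, look at H8, C8 and C1 once more: 57% into the stretch of the path in which the bonds change, the electronic energy at B3LYP-D3(BJ)/def2-SVP in the gas phase stands at 22.6 kcal/mol above the minimum at the reactant end of the path; H8-C1 is 1.32 Å long (bond order 0.44), H8-C8 is 1.32 Å long (0.46).

The point at 57% of that stretch is not the path's end: its energy stands 74.3 kcal/mol above the minimum at the product end of the path. The step as a whole has a reaction energy in electronic energy between the minima at the two ends of the path at B3LYP-D3(BJ)/def2-SVP in the gas phase that comes to -51.7 kcal/mol.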